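Which bonds change? `N[C:1](N)([NH2:9])[C@H:8](N)[OH:10]>>N[C:1](N)([OH:10])[CH:8](N)[NH2:9]`. I take the first reaction and go through it atom by atom. Four bonds are on my list. C8-N9 forms. C1-O10 forms. C8-O10 breaks. C1-N9 breaks. Two form, two break. I commit to that and look at the molecule.

The reactant is `N[C:1](N)([NH2:9])[C@H:8](N)[OH:10]`. It is an open chain of two carbons, C1 and C8, joined by a single bond. C1 carries three amino groups, and one of them is N9. C1 has no hydrogen of its own. C8 carries one amino group, the hydroxyl group O10 and one hydrogen. C8 is drawn as a stereocentre. I see single bonds everywhere, no ring and no formal charge.

Now the move. N9 leaves C1 and lands on C8. O10 leaves C8 and lands on C1. The amino group and the hydroxyl group swap carbons. The product is `N[C:1](N)([OH:10])[CH:8](N)[NH2:9]`. C1 now holds two amino groups and the hydroxyl group. C8 now holds two amino groups and its hydrogen. With two amino groups on C8, the stereo mark is gone from the drawing. C1, N9, C8 and O10 form a ring of four atoms at the saddle point. Every hydrogen stays on the atom that held it. I count the bonds to hydrogen in the reactant: eight on the four amino nitrogens, one on O10, one on C8. Ten.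

Next drawing: `Cn1cn[cH:3][cH:6]1>>CN1C=[N+]=[C-:3][CH2:6]1`. I turn to the second reaction. C6-H3 forms. C3-H3 breaks. One bond forms, one breaks.

The reactant is `Cn1cn[cH:3][cH:6]1`. It is a ring of five atoms, three carbons and two nitrogens, drawn unsaturated. One nitrogen carries a methyl group. The other nitrogen carries nothing outside the ring. C3 is bonded to the bare nitrogen. C6 is bonded to the methylated nitrogen. C3 and C6 are bonded to each other. Each holds one hydrogen at the start, and the one on C3 is H3. The third ring carbon lies between the two nitrogens and keeps its hydrogen.

Now the move. H3 goes from C3 to the neighbouring C6. The product is `CN1C=[N+]=[C-:3][CH2:6]1`. C6 is now a methylene group inside the ring, with two hydrogens. C3 has no hydrogen and is drawn with a formal negative charge. The nitrogen beside C3 is drawn with a formal positive charge and a double bond on each side. The five-atom ring of the molecule stays closed. C3, H3 and C6 form a ring of three atoms at the saddle point. I count the bonds to hydrogen in the reactant: three on the methyl group, three on the ring carbons. Six.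

I set the two drawings next to each other. Alike: in each, something moves between two neighbouring carbons. In each, the atom count is the same on both sides of the arrow. Unlike: one molecule is an open saturated chain, the other an unsaturated ring. One has oxygen, the other has none. One product is drawn neutral at every atom, the other with a pair of formal charges. One list has four changing bonds, the other has two that form or break. One moves two heavy groups in opposite directions, the other moves a single hydrogen. Side by side, in the second reaction a hydrogen is among the atoms whose bonds form or break, in the first reaction none is; both start from one molecule and end as one.

The level is ωB97M-V/def2-TZVP on geometries from B3LYP-D3(BJ)/def2-SVP in the gas phase throughout; each barrier is counted from the minimum at the reactant end of the path. Zero-point and thermal terms come from a frequency calculation at B3LYP-D3(BJ)/def2-SVP, at 298.15 K. From electronic energy to free energy, the first reaction's barrier in kcal/mol reads 82.0 (electronic energy), 77.7 (zero-point energy added), 78.4 (enthalpy), 76.9 (free energy, harmonic, 1 atm), 77.0 (free energy, low modes after Grimme, 1 M). From electronic energy to free energy, the second reaction's barrier in kcal/mol reads 78.6 (electronic energy), 75.0 (zero-point energy added), 75.0 (enthalpy), 74.6 (free energy, harmonic, 1 atm), 74.8 (free energy, low modes after Grimme, 1 M). A move of the standard state from 1 atm to 1 M changes neither free-energy barrier: one species goes in and one saddle point comes out in each reaction. What is left of the last step once the standard state is set aside, about +0.1 in the first reaction and about +0.3 kcal/mol in the second, is the low modes' treatment after Grimme.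

For the amino-hydroxyl swap and the hydrogen shift, adding zero-point energy moves the first reaction's barrier by -4.3 and the second reaction's by -3.6 kcal/mol: the first reaction's step is the lower by 0.7 kcal/mol. My counts of bonds to hydrogen were ten and six, and the first reaction has ten modes above 2,500 cm-1 in the reactant and ten at the saddle point; the second has six and five; in both the first count equals the number of bonds to hydrogen atoms. With the moving hydrogen in view, of the two zero-point steps the modes above 2,500 cm-1 give +0.7 in the first reaction and -4.7 kcal/mol in the second, 5.4 kcal/mol apart, the lower in the second reaction; all other modes together give -5.0 in the first and +1.1 kcal/mol in the second. Against the run of pairs of this kind, of which 79 in 100 show it, the reaction with a hydrogen among the atoms whose bonds form or break does not have the lower zero-point step. Next to other four-ring exchanges, the first reaction's zero-point step, -4.3 kcal/mol, lies below the first tenth of the 2,894 reactions from one molecule with no hydrogen among the atoms whose bonds form or break, whose changing bonds close a ring of four: median -1.9, first and last tenth -3.3 and -0.8 kcal/mol. Among carbon-to-carbon hydrogen shifts, the second reaction's zero-point step, -3.6 kcal/mol, lies between the first and the last tenth of the 830 reactions from one molecule, where a hydrogen goes from carbon to carbon: median -3.7, first and last tenth -5.2 and -2.7 kcal/mol. Back to the pair, chain and ring: in electronic energy the first reaction's barrier is the higher by 3.4 kcal/mol, in free energy (low modes after Grimme, 1 M) by 2.2 kcal/mol: the gap has shrunk by 1.2 kcal/mol.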